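The question is how high the barrier of this step stands, given that one saddle point can be quoted as several numbers. In `O=c1o[cH:9][cH:4][cH:5][cH:3]1.CC(=O)O[CH:7]=[C:1](C)C>>CC(=O)O[C@H:7]1[C@@H:9]2OC(=O)[C@@H:3]([CH:5]=[CH:4]2)[C:1]1(C)C`, C3 stands next to the ring carbonyl carbon and C9 carries the ring oxygen, while C7 carries the acetoxy group and C1 carries two methyl groups.

As drawn, from left to right, this step is a Diels-Alder reaction of a 2-pyrone with an alkene.

Two bonds form, C3-C1 and C9-C7. C1-C7 drops to a single bond, as do C3-C5 and C4-C9, and C5-C4 rises to a double bond. What is open can be put in three questions. How high is the saddle point in each kind of energy? From which zero is it counted? Where does the step lead?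

For the answer, barriers are counted from the separated molecules; unless something else is named they are given in electronic energy, in the gas phase, at ωB97M-V/def2-TZVP//B3LYP-D3(BJ)/def2-SVP. On that footing the calculation gives a barrier of 21.3 kcal/mol in electronic energy above the separated molecules at ωB97M-V/def2-TZVP//B3LYP-D3(BJ)/def2-SVP in the gas phase. Next in line comes a barrier of 22.7 kcal/mol in electronic energy with zero-point energy above the separated molecules at ωB97M-V/def2-TZVP//B3LYP-D3(BJ)/def2-SVP in the gas phase. The enthalpy step of the ladder brings a barrier of 21.9 kcal/mol in enthalpy above the separated molecules at ωB97M-V/def2-TZVP//B3LYP-D3(BJ)/def2-SVP in the gas phase.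

The free energy of activation is the free energy of the saddle point minus that of the species from which the count starts, both in one standard state. For this step the calculation finds a barrier of 37.2 kcal/mol in free energy (harmonic, 1 atm) above the separated molecules at ωB97M-V/def2-TZVP//B3LYP-D3(BJ)/def2-SVP in the gas phase. The treatment of the low modes turns this into a barrier of 37.5 kcal/mol in free energy (low modes after Grimme, 1 atm) above the separated molecules at ωB97M-V/def2-TZVP//B3LYP-D3(BJ)/def2-SVP in the gas phase. A change of standard state brings a barrier of 35.3 kcal/mol in free energy (harmonic, 1 M) above the separated molecules at ωB97M-V/def2-TZVP//B3LYP-D3(BJ)/def2-SVP in the gas phase. Both treatments at once give a barrier of 35.6 kcal/mol in free energy (low modes after Grimme, 1 M) above the separated molecules at ωB97M-V/def2-TZVP//B3LYP-D3(BJ)/def2-SVP in the gas phase.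

From where is the barrier counted? Up to this point the zero has been the separated molecules. The complex of the two partners is a second zero, and from it the saddle point has a barrier of 29.4 kcal/mol in electronic energy above the complex of the two partners at ωB97M-V/def2-TZVP//B3LYP-D3(BJ)/def2-SVP in the gas phase. The same saddle point also has a barrier of 32.9 kcal/mol in free energy (harmonic, 1 atm) above the complex of the two partners at ωB97M-V/def2-TZVP//B3LYP-D3(BJ)/def2-SVP in the gas phase. How far apart do the two zeros lie? Here the answer comes from the level of the geometries.

Counted from the complex of the two partners the barrier in electronic energy at B3LYP-D3(BJ)/def2-SVP in the gas phase is 10.8 kcal/mol higher than counted from the separated molecules. Keep basis-set superposition in mind: with a double-zeta basis, partners that sit close use each other's basis functions, so the complex and the saddle point both come out a few kcal/mol too low relative to the separated molecules.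

The path ends at the bicyclic product `CC(=O)O[C@H]1[C@H]2C=C[C@H](C(=O)O2)C1(C)C`.

The step has a reaction energy in electronic energy between the minima at the two ends of the path at B3LYP-D3(BJ)/def2-SVP in the gas phase that comes to -11.6 kcal/mol.

The calculation also finds a reaction energy in electronic energy between the minima at the two ends of the path at ωB97M-V/def2-TZVP//B3LYP-D3(BJ)/def2-SVP in the gas phase that comes to -20.7 kcal/mol.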